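`C[C@@:7]1([CH:2]=O)[CH:5]=[CH:9][CH:1]=[C:8]1c1ccccc1Cl`

The ring carbon C7 is saturated and bears a methyl group and a formyl group, whose carbonyl carbon is C2. Its ring neighbour C8 is a diene carbon and bears a chlorophenyl group. The ring is five-membered. It runs from C7 through C5, C9 and C1 to C8, and C9-C5 and C8-C1 are drawn double. The step as drawn is `C[C@@:7]1([CH:2]=O)[CH:5]=[CH:9][CH:1]=[C:8]1c1ccccc1Cl>>C[C:7]1=[CH:5][CH:9]=[CH:1][C@:8]1(c1ccccc1Cl)[CH:2]=O`. C2-C8 forms and C2-C7 breaks. On the right-hand side, C8 is the saturated ring carbon and bears the chlorophenyl group and the formyl group, while C7 keeps the methyl group and belongs to the diene. C7-C5 rises to a double bond and C1-C9 rises to a double bond. C8-C1 drops to a single bond and C9-C5 drops to a single bond. The step drawn here, read from left to right, is a [1,5]-sigmatropic shift of an acyl group around a cyclopentadiene ring.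

The forecaster pictured a single cyclic transition state with C2 bridging C7 and C8 at once. It reasoned that the electron-poor carbonyl carbon and its pi system should make this bridged geometry comfortable. The forecaster expected a barrier below that of a methyl shift and above that of a hydrogen shift. It argued that the breaking and forming bonds would change in concert. The transition state was thought to be central. The forecaster expected a single stage with no intermediate.

The path can now be followed from its reactant end. By bond order is meant the Wiberg bond order in the IAO basis, by charge the IAO charge. Unless something else is named, an energy here is an electronic energy at B3LYP-D3(BJ)/def2-SVP in the gas phase, and a barrier is counted from the minimum at the reactant end of the path. The atom to watch on the climb is C2: at 3% of the stretch of the path in which the bonds change the electronic energy at B3LYP-D3(BJ)/def2-SVP in the gas phase is 2.5 kcal/mol above the minimum at the reactant end of the path, with C2-C8 at 2.24 Å (bond order 0.09), C2-C7 at 1.58 Å (0.84).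

Where does the transition state lie on this stretch? The transition state comes at 50% of the stretch of the path in which the bonds change. On the position of the transition state, the blind forecast that the transition state would be central holds: the two forming and breaking bonds have made 52% of their change in bond order at the transition state, on average: by that measure (under 40% early, over 60% late) it is central; where it lies on the way, in per cent of the stretch, is another measure.

Do C2-C8 and C2-C7 change together or one after the other? C2-C8 reaches half of its change at 52% of the stretch of the path in which the bonds change, and C2-C7 reaches half of its change at 47% of that stretch. As for the sequence, the blind forecast that the two bonds would change together along the path is left without a verdict here. The forecast that the path would run in one stage holds: along the path the bonds change in one stage.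

How high does the transition state stand? The calculation reaches a barrier of 14.4 kcal/mol in electronic energy above the minimum at the reactant end of the path at ωB97M-V/def2-TZVP//B3LYP-D3(BJ)/def2-SVP in the gas phase. Next to it stands a barrier of 13.9 kcal/mol in electronic energy above the minimum at the reactant end of the path at B3LYP-D3(BJ)/def2-SVP in the gas phase. The blind forecast of 23.0 kcal/mol for the barrier in electronic energy above the minimum at the reactant end of the path at B3LYP-D3(BJ)/def2-SVP in the gas phase came out 9.1 kcal/mol too high.

Then C2-C8 is the bond to look at: at 76% of the stretch of the path in which the bonds change the electronic energy at B3LYP-D3(BJ)/def2-SVP in the gas phase is 7.4 kcal/mol above the minimum at the reactant end of the path, with C2-C8 at 1.63 Å (bond order 0.78), C2-C7 at 2.15 Å (0.13). The point at 76% of that stretch is not the path's end: its energy stands 4.3 kcal/mol above the minimum at the product end of the path. The step carries a 3.1 kcal/mol reaction energy in electronic energy between the minima at the two ends of the path at B3LYP-D3(BJ)/def2-SVP in the gas phase.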